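Which bonds have to be made and broken between the labelled atoms of `C/[N:4]=[N+:5](\C)[N-:2]C(=O)C(F)(F)F.[CH2:9]=[CH2:6]>>C[N:4]1[N:5](C)[N:2](C(=O)C(F)(F)F)[CH2:6][CH2:9]1`?

As drawn, from left to right, this step is a 1,3-dipolar cycloaddition of an azimine to an alkene.

Two bonds form, N4-C9 and N2-C6. None breaks outright: N4-N5 drops to a single bond, and C9-C6 drops to a single bond.

What are the two molecules? One is a chain of three nitrogens, N4, N5 and N2. N4 carries a methyl group and is double-bonded to N5. N5 carries a second methyl group and the formal positive charge. N2 is singly bonded to N5 and carries the formal negative charge. The other molecule is ethene, `[CH2:9]=[CH2:6]`, whose two methylene ends, C9 and C6, are joined by a double bond.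

What else stands on the reacting atoms? N2 bears a carbonyl group, and the carbon of that carbonyl group carries a trifluoromethyl group.

What is drawn on the product side? The product `C[N:4]1[CH2:9][CH2:6][N:2](C(=O)C(F)(F)F)[N:5]1C` is a five-membered ring of N4, N5, N2, C6 and C9, with every ring bond single and no formal charge on any atom.

Nothing was optimised in a solvent model: the gas-phase geometries are kept, and the energy in such a model is computed on them as they are; the level is B3LYP-D3(BJ)/def2-SVP throughout, and the kind of energy is electronic; the zero of every barrier is the separated molecules.

The barrier of this step is 4.4 kcal/mol in the gas phase, 8.9 kcal/mol in a conductor-like polarizable continuum model of acetonitrile: the change of medium shifts the barrier by +4.5 kcal/mol.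

Taking the 203 counted steps of the class together, eight of ten shifts lie from +1.7 kcal/mol to +6.3 kcal/mol, around a median of +4.1 kcal/mol; this step is one of the counted; it lies within that span.

As for a further step of this class, the estimate of the barrier in the conductor-like model of acetonitrile is the value in the gas phase plus 4.1 kcal/mol; the margin on that is 2.4 kcal/mol (so far does the span reach from its median); the margin is as wide as the shift scatters in the class and says nothing of a model's accuracy; the margin of this class is larger than half of its median shift (2.4 kcal/mol against 4.1 kcal/mol): in eight of ten counted steps the barrier shifts the same way, by +1.7 kcal/mol at one end and +6.3 kcal/mol at the other.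

For the step at hand, 4.4 kcal/mol plus 4.1 kcal/mol gives 8.5 kcal/mol; computed in the conductor-like model of acetonitrile, the barrier is 8.9 kcal/mol; the gap, 0.4 kcal/mol, lies inside the margin; with nothing added the gap would be 4.5 kcal/mol.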